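Bonds to make and break, from `C[CH:3]([N:9]=[CH2:5])[CH3:7]>>C[CH:3]=[N+:9]=[CH-:5].[CH4:7]`: C7-H5 forms, C5-H5 and C3-C7 break, and C3-N9 rises to a double bond. What is called its class here: steps of two public data sets, computed anew, whose bonds form, break and change in order between the same elements and in the same pattern as this one's.

The reactant is one neutral open-chain imine, with no ring and no formal charge anywhere. Its heavy atoms run C5, N9, C3, C7 along a chain, and one further methyl carbon, unlabelled, branches off C3. C5 is the methylene end of the imine: it carries two hydrogens, H5 being one of them, and a double bond to N9. N9 carries no hydrogen; its two neighbours are C5 and C3. C3 is the middle carbon of an isopropyl group: it holds one hydrogen, the bond to N9, the unlabelled methyl and the methyl that is C7. C7 carries three hydrogens and has C3 as its one heavy neighbour. The two methyl groups on C3 are the same as drawn, and the labels pick C7 as the one that leaves. H5 starts on C5 at one end of the chain and ends on C7 at the other end, with N9 and C3 lying between those two carbons.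

Two molecules come out of the one. C7 leaves as methane, with H5 as its fourth hydrogen. The other product is a cumulated chain of carbon, nitrogen and carbon: N9 now has double bonds to both C3 and C5 and a formal positive charge, C5 is down to one hydrogen and bears a formal negative charge, and C3 keeps its hydrogen and the unlabelled methyl.

Barriers from the minimum at the reactant end of the path, in electronic energy, in the gas phase, on geometries optimised at B3LYP-D3(BJ)/def2-SVP. The barrier of this step: 85.7 kcal/mol at M06-2X/def2-TZVP; 85.7 kcal/mol at ωB97M-V/def2-TZVP; the move, 0.0 kcal/mol. Eight of ten of the 48 steps of its class computed alike show a move between -0.4 kcal/mol and +1.1 kcal/mol, with a median of +0.3 kcal/mol: this step lies inside that span. A small median move, +0.3 kcal/mol: what counts on a next step of this class computed alike is the allowance, 0.8 kcal/mol around the barrier at M06-2X/def2-TZVP with the median added: it held in eight of ten or more of these steps. For this step the sum is 86.0 kcal/mol and the barrier at ωB97M-V/def2-TZVP 85.7 kcal/mol: 0.3 kcal/mol apart, within the allowance; with nothing added the two barriers lie 0.0 kcal/mol apart; this step is one of the 48 steps counted.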